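The bonds to be made and broken are marked by the labels in `CN(C)C(=O)C1CC[C:8](=[O+:9][O-:7])[CH2:5]C1>>CN(C)C(=O)[C@H]1CC[C:8]([O:9][OH:7])=[CH:5]C1`: H5-O7 forms and H5-C5 breaks. As drawn, from left to right, this step is a 1,4-shift of a hydrogen from the syn alkyl group of a carbonyl oxide to its end oxygen. The reactant is a six-membered carbon ring with two groups on opposite ring carbons. One is a dimethylamide group, joined to the ring through its carbonyl carbon. The other is the carbonyl oxide at C8: C8 is double-bonded to O9, which carries a formal positive charge, and O9 is single-bonded to O7, which carries a formal negative charge. C8 bears no hydrogen and is bonded to two ring carbons, one of them C5. C5 is a methylene carbon, and H5 is one of its two hydrogens. The product is a vinyl hydroperoxide with no formal charges: C5-C8 rises to a double bond inside the ring, C8-O9 drops to a single bond, O7 now bears the former H5, and C5 bears one hydrogen. In this class one molecule passes through the saddle point; level, geometries and harmonic frequencies: B3LYP-D3(BJ)/def2-SVP, gas phase; both barriers count from the reactant at its lowest located minimum. A barrier with zero-point energy is the electronic barrier plus the change in the energy that vibrations retain at absolute zero. On this step a correction of -2.6 kcal/mol links the electronic barrier, 14.6 kcal/mol, to the barrier with zero-point energy, 12.0 kcal/mol. 63 steps of the class are counted: their median correction is -2.7 kcal/mol, and four of five run from -3.1 kcal/mol to -2.4 kcal/mol; this step's correction lies inside that range. The class's lesson for a further step: electronic barrier less 2.7 kcal/mol for the barrier with zero-point energy; a margin of 0.4 kcal/mol covered at least four in five counted steps. Tried on this step: 14.6 kcal/mol with 2.7 kcal/mol taken off comes to 11.9 kcal/mol; the calculation gives 12.0 kcal/mol: 0.1 kcal/mol off, inside the margin.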